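Start, class, with the frontier orbitals of the two molecules in this reaction: `CS/[CH:7]=[CH:3]/[CH:1]=[CH2:8].C[C:5](C(=O)C(F)(F)F)=[CH2:6]>>CS[C@@H:7]1[CH:3]=[CH:1][CH2:8][CH2:6][C@@:5]1(C)C(=O)C(F)(F)F`. As drawn, from left to right, this step is a Diels-Alder reaction. For our purposes, partner A is `[CH2:8]=[CH:1]/[CH:3]=[CH:7]/SC`, which bears C1, C3, C7 and C8, and partner B is `[CH2:6]=[C:5](C)C(=O)C(F)(F)F`, which bears C5 and C6. What can you say about their orbitals? The calculation places the HOMO of partner A at -5.6 eV at B3LYP-D3(BJ)/def2-SVP and the LUMO of partner A at -1.0 eV at B3LYP-D3(BJ)/def2-SVP. Turning to partner B, you find the HOMO of partner B at -7.8 eV at B3LYP-D3(BJ)/def2-SVP and the LUMO of partner B at -2.5 eV at B3LYP-D3(BJ)/def2-SVP. Which pairing of a filled orbital with an empty one has the narrower gap? Here, the gap from the HOMO of partner B to the LUMO of partner A at B3LYP-D3(BJ)/def2-SVP, 6.8 eV, is larger than the gap from the HOMO of partner A to the LUMO of partner B at B3LYP-D3(BJ)/def2-SVP, 3.1 eV.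

Now read the drawing itself. Two bonds must form: C8-C6 and C7-C5. Closing them makes a ring of six atoms. C1-C3 rises to a double bond, while C8-C1, C3-C7 and C6-C5 each drop to a single bond. And what sits on the reacting atoms? C7 carries the methylthio group, C5 carries a methyl group and the trifluoroacetyl group, and C8 and C6 are methylene ends. So you have an unsymmetrical pair of ends to join. That leaves you with some open questions. Do the two new bonds form at the same pace, or does one run ahead? Does the path stop at an intermediate on the way?

Go to the saddle point. The optimised structure is the exo form, with the trifluoroacetyl group as the reference group. It has C8-C6 at 2.02 Å and C7-C5 at 2.93 Å at the transition state, and it has a single imaginary frequency of 433i cm-1. How far has each new bond come? To answer that, note that bond orders are Wiberg bond orders in the IAO basis and charges are IAO charges, at B3LYP-D3(BJ)/def2-SVP. In these terms, C8-C6 has made 48% of its change in bond order at the transition state, and C7-C5 has made 11% of its change in bond order. Averaging is done for you: on average the two forming bonds stand at 29% of their change in bond order, and the transition state is early. What about the old chain of partner A? There you see a bond order of 1.34 for C1-C3 at the transition state, a bond order of 1.43 for C8-C1 and a bond order of 1.53 for C3-C7. What is the sequence of events? Along the path C8-C6 changes before C7-C5. And the intermediate you asked about? The path runs in two stages through a single transition state, with no minimum between them.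

Only now turn to energies. Throughout, energies are given in electronic energy at ωB97M-V/def2-TZVP//B3LYP-D3(BJ)/def2-SVP in the gas phase and a barrier is counted from the separated molecules, unless something else is named. How high is the climb? The calculation arrives at a barrier that comes to 14.0 kcal/mol above the separated molecules, in electronic energy at ωB97M-V/def2-TZVP//B3LYP-D3(BJ)/def2-SVP in the gas phase. What does it cost to bend each partner into shape? The electronic distortion energy of partner A at B3LYP-D3(BJ)/def2-SVP in the gas phase, 13.3 kcal/mol, and that of partner B, 12.8 kcal/mol, are about the same. You can also see the balance against the attraction between the partners: the 13.3 kcal/mol of electronic energy to distort partner A, the 12.8 kcal/mol of electronic energy to distort partner B and the electronic interaction energy of -22.4 kcal/mol between them add up to the barrier of 3.7 kcal/mol in electronic energy above the separated molecules at B3LYP-D3(BJ)/def2-SVP in the gas phase. Where does the step end, once the ring is closed? You finish with a reaction energy of -40.5 kcal/mol between the separate, relaxed molecules of the two sides, in electronic energy at ωB97M-V/def2-TZVP//B3LYP-D3(BJ)/def2-SVP in the gas phase.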